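In `C[c:4]1[n:2][n:10][cH:3][n:11][n:6]1.O=[N+]([O-])/[CH:1]=[CH:8]/C1CC1>>C[C@:4]12[N:2]=[N:10][C@H:3]([N:11]=[N:6]1)[C@H:1]([N+](=O)[O-])[C@H:8]2C1CC1`, the ring carbon C4 carries a methyl group and the ring carbon C3 carries a hydrogen, while on the open chain C1 carries a nitro group and a hydrogen, and C8 carries a cyclopropyl group and a hydrogen. The step drawn here, read from left to right, is a Diels-Alder reaction of an azine with an alkene.

The azine `C[c:4]1[n:2][n:10][cH:3][n:11][n:6]1` is a six-membered ring of two carbons and four nitrogens. Within it, C4 and C3 are separated on one side by N2 and N10 and on the other by N6 and N11. The alkene `O=[N+]([O-])/[CH:1]=[CH:8]/C1CC1` has its double bond between C1 and C8, and the nitro group is drawn with a positively charged nitrogen and a negatively charged oxygen. The product `C[C@:4]12[N:2]=[N:10][C@H:3]([N:11]=[N:6]1)[C@H:1]([N+](=O)[O-])[C@H:8]2C1CC1` is a single bicyclic molecule holding every atom of both reactants. Two bonds form, both between carbons. C4-C8 is a new bond joining the methyl-bearing ring carbon to the cyclopropyl-bearing carbon, and C3-C1 is a new bond joining the ring carbon with the hydrogen to the nitro-bearing carbon. C8-C1 drops to a single bond. In the former ring, C4-N2, C4-N6, N10-C3 and N11-C3 each drop to a single bond, and N2-N10 and N6-N11 each rise to a double bond. C4 and C3 are now linked by three bridges of two atoms each: N2 and N10, N6 and N11, and C8 and C1.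

The two levels differ in how the energy is computed, not in the structures: the geometries are those of B3LYP-D3(BJ)/def2-SVP; a reaction energy is the difference between the separate, relaxed molecules of the two sides; the comparison is of electronic energies in the gas phase. At B3LYP/def2-SVP this step's reaction energy is -5.5 kcal/mol; at B3LYP-D3(BJ)/def2-SVP it is -17.3 kcal/mol, a shift of -11.8 kcal/mol. In this class, with 586 steps counted, the same change of level shifts the reaction energy by -10.4 kcal/mol in the median, by -12.3 kcal/mol to -8.6 kcal/mol in eight of ten; this step, one of those counted, lies inside that span. With a further step of this class in hand, the reaction energy at B3LYP-D3(BJ)/def2-SVP is estimated as the one at B3LYP/def2-SVP less 10.4 kcal/mol; 1.9 kcal/mol is the margin, as far as that span reaches from the median; such a margin covers the move from one level to the other and says nothing of the error left at the second. On this step: -5.5 kcal/mol less 10.4 kcal/mol gives -15.9 kcal/mol, where B3LYP-D3(BJ)/def2-SVP gives -17.3 kcal/mol; the two values lie 1.4 kcal/mol apart, inside the margin.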